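`C[c:8]1[n:4][n:7][n:6](-c2ccc(OC(F)(F)F)cc2)[n:9]1`

Note to self, read this one off the drawing. The ring carbon C8 carries a methyl group, and the ring nitrogen N6 carries an aryl group: a benzene ring with a trifluoromethoxy group para to N6. Labelled, the reactant is `C[c:8]1[n:4][n:7][n:6](-c2ccc(OC(F)(F)F)cc2)[n:9]1`, and the whole step as drawn is `C[c:8]1[n:4][n:7][n:6](-c2ccc(OC(F)(F)F)cc2)[n:9]1>>C[C:8]#[N+:9][N-:6]c1ccc(OC(F)(F)F)cc1.[N:4]#[N:7]`. As drawn, from left to right, this step is a loss of dinitrogen from a 2,5-disubstituted tetrazole to a nitrile imine.

Ring walk: C8 is bonded to N4 and N9, N4 to N7, N7 to N6, and N6 to N9. That makes a five-membered ring of one carbon and four nitrogens. N4, N7 and N9 carry no substituent. The two substituted ring atoms, C8 and N6, are separated by N9 on one side and by N4 and N7 on the other.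

Two bonds break, C8-N4 and N6-N7, and these are the two bonds that hold the N7-N4 unit in the ring. Every pair of atoms bonded in the products is already bonded in the reactant, and no bond between previously unbonded atoms appears. N4 and N7 leave as dinitrogen, drawn with a triple bond between them. What remains is an open chain of C8, N9 and N6. C8 keeps the methyl group and is now triple-bonded to N9, N9 bears a formal positive charge, and N6 bears a formal negative charge and keeps the aryl group. The reactant is drawn with no formal charges; both new charges sit in this one product molecule. The methyl group, the benzene ring and the trifluoromethoxy group are drawn identically on both sides.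

Barriers from the minimum at the reactant end of the path, in electronic energy, in the gas phase, on geometries optimised at B3LYP-D3(BJ)/def2-SVP. The barrier of this step: 38.3 kcal/mol at B3LYP-D3(BJ)/def2-SVP; 45.8 kcal/mol at ωB97M-V/def2-TZVP; the move, +7.5 kcal/mol. Among the 40 steps of its class computed alike the median move is +7.5 kcal/mol; between +7.2 kcal/mol and +7.8 kcal/mol lie eight of ten: this step lies inside that span. What to allow for on a next step of this class computed alike: 0.3 kcal/mol around the barrier at B3LYP-D3(BJ)/def2-SVP with the class's median added, as in eight of ten or more of these steps. On this step itself 38.3 kcal/mol with the median added gives 45.8 kcal/mol, 0.0 kcal/mol from the 45.8 kcal/mol at ωB97M-V/def2-TZVP: within that allowance.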